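What strikes you on seeing these structures? To the forecaster, the two adjacent carbonyl groups in the five-membered ring were the place to look. Write the step on the board: `C[N:8]1[C:4](=[O:3])[C:7](=O)[C:5](Cl)=[C:2]1C1CCC1>>C/[N:8]=[C:2](\C1CCC1)[C:5](Cl)=[C:7]=O.[C-:4]#[O+:3]`. The step drawn here, read from left to right, is a loss of carbon monoxide from a pyrrole-2,3-dione to an imidoylketene.

Now walk round the ring with me. N8 carries the methyl group and is bonded to C4 and to C2. C4 carries O3, and C7 carries the second carbonyl oxygen. C5 carries the chlorine, and C2 carries the cyclobutyl group. Two bonds break, N8-C4 and C4-C7, and both of them end on C4. That carbon leaves with O3 as carbon monoxide. Look at what remains on the right of the arrow: an open chain in which N8-C2 rises to a double bond, C7-C5 rises to a double bond and C5-C2 drops to a single bond, while in the carbon monoxide C4-O3 rises to a triple bond. C7 is now the central carbon of the ketene, with the chlorine still on C5.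

How did the forecaster reason from here? The forecaster reasoned that repulsion between the two polarized carbonyl groups had weakened C4-C7. It expected that bond to stretch furthest of the two. What about the other bond? N8-C4 was thought to be an amide bond with substantial double-bond character. The forecaster expected it to stretch only moderately. The forecaster expected C4 to keep some contact with nitrogen until the carbon monoxide could pivot away.

And the energy? The forecaster reasoned that breaking these two bonds with the loss of ring conjugation should be costly. It judged that the products should lie close to thermoneutral or somewhat uphill. From those two points it inferred its figure for the barrier. Where on the path would the transition state lie? The forecaster pictured the carbon monoxide as largely formed with the nitrogen bond lagging. It concluded that the transition state should be central.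

Now to the calculation, bond by bond. Start with the bond to nitrogen. The optimised structures have N8-C4 measuring 1.39 Å at the reactant end of the path and N8-C4 measuring 2.16 Å at the transition state. The forecast of 1.75 Å for N8-C4 is 0.41 Å shorter than the calculated value.

Next, the bond between the two carbonyl carbons. The computed path has C4-C7 measuring 1.57 Å at the reactant end of the path and C4-C7 measuring 2.37 Å at the transition state. The forecast of 2.15 Å for C4-C7 is 0.22 Å shorter than the calculated value.

How high is the climb to that structure? What follows is electronic energy at ωB97M-V/def2-TZVP on geometries from B3LYP-D3(BJ)/def2-SVP in the gas phase wherever nothing else is named, with each barrier counted from the minimum at the reactant end of the path. The calculation gives a 51.0 kcal/mol barrier in electronic energy above the minimum at the reactant end of the path at ωB97M-V/def2-TZVP//B3LYP-D3(BJ)/def2-SVP in the gas phase. The blind forecast of 36.0 kcal/mol for the barrier in electronic energy above the minimum at the reactant end of the path at ωB97M-V/def2-TZVP//B3LYP-D3(BJ)/def2-SVP in the gas phase lies 15.0 kcal/mol under the calculated value. And the products? The step ends with a 37.2 kcal/mol reaction energy in electronic energy between the minima at the two ends of the path at ωB97M-V/def2-TZVP//B3LYP-D3(BJ)/def2-SVP in the gas phase. At this level, and between these minima, the products lie further uphill than the forecaster expected. The path runs in one stage.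

Now the look of the transition state: go through its bonds and atoms. The charges are IAO charges and the bond orders are of Wiberg's kind, in the IAO basis, at B3LYP-D3(BJ)/def2-SVP. The bond order of N8-C4 at the transition state, 0.27, is larger than that of C4-C7, 0.18. The departing fragment has a bond order of 2.35 for C4-O3 at the transition state. In the chain you find a bond order of 1.71 for N8-C2, a bond order of 1.51 for C7-C5 and a bond order of 1.10 for C5-C2. Take the departing carbon: you find a charge of 0.38 e on C4 at the reactant end of the path and a charge of 0.16 e on C4 at the transition state. And nitrogen? It has a charge of -0.16 e on N8 at the reactant end of the path and a charge of -0.24 e on N8 at the transition state.

How far have the two breaking bonds travelled? N8-C4 has covered 77% of the way to its product bond order, and C4-C7 has covered 80% of the way to its product bond order. The two breaking bonds have made 78% of their change in bond order on average. That pair of bonds shows a synchronicity of 0.99 at the transition state. Where on the path does that put the transition state? The blind forecast that the transition state would be central does not hold: the saddle point is late.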